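`CCOC(=O)[C:3]#[N+:7][O-:5].COC[CH:9]=[CH2:6]`

I start with the ring. Five atoms take part: C3, N7 and O5 from one molecule, C9 and C6 from the other. I walk round it: C3 to N7, N7 to O5, O5 to C9, C9 to C6, C6 back to C3. That is the loop in which everything happens.

Now the molecules themselves. The three-atom partner is `CCOC(=O)[C:3]#[N+:7][O-:5]`. C3 carries the ethyl ester group and is drawn with a triple bond to N7. N7 has a formal positive charge, O5 a formal negative one. The two-atom partner is `COC[CH:9]=[CH2:6]`. C6 is the methylene end of the alkene. C9 is the inner carbon and bears the methoxymethyl group.

The product is `CCOC(=O)[C:3]1=[N:7][O:5][C@H:9](COC)[CH2:6]1`. I compare the drawings bond by bond. C3-C6 forms. O5-C9 forms. C3-N7 drops to a double bond. C6-C9 drops to a single bond. The formal charges on N7 and O5 are gone in the ring as drawn. C9 becomes a stereocentre with oxygen attached.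

I write down what is open. How many stages does the path have? Where on it does the transition state lie? How high is the barrier? And where do the two new bonds stand at each place I stop?

I need conventions for this. For bonding, the charges are IAO charges and the bond orders are of Wiberg's kind, in the IAO basis. For the heights, energies are given in electronic energy at B3LYP-D3(BJ)/def2-SVP in the gas phase, unless something else is named, and a barrier is counted from the complex of the two partners.

The shape of the path comes next. In the calculation, the path has a single stage. That settles how I read it: one climb, one descent, no stop between.

I go to a place on the climb and look at the two gaps, carbon to carbon and oxygen to carbon. There, 24% into the stretch of the path in which the bonds change, the electronic energy at B3LYP-D3(BJ)/def2-SVP in the gas phase stands at 10.8 kcal/mol above the complex of the two partners; C3-C6 is 2.28 Å long (bond order 0.22), O5-C9 is 2.51 Å long (0.14).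

Where is the top from here? The computed path says that the transition state lies at 30% of the stretch of the path in which the bonds change. And judged by how far the bond changes have come, the transition state is early.

How high is that top? The climb comes out as a barrier in electronic energy above the complex of the two partners at B3LYP-D3(BJ)/def2-SVP in the gas phase that comes to 11.1 kcal/mol. A second energy on the same geometry yields a barrier in electronic energy above the complex of the two partners at ωB97M-V/def2-TZVP//B3LYP-D3(BJ)/def2-SVP in the gas phase that comes to 14.1 kcal/mol.

Now I ask of each new bond where it passes its own midpoint. For the carbon-carbon bond, C3-C6 is half changed at 43% of the stretch of the path in which the bonds change. For the oxygen-carbon bond, O5-C9 is half changed at 57% of that stretch.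

What remains is the product end. I want to see the same two distances there, and the energy beside them. Is the ring closed on both sides at that place? On the far side of the path, 97% into the stretch of the path in which the bonds change, the electronic energy at B3LYP-D3(BJ)/def2-SVP in the gas phase stands at 31.3 kcal/mol below the complex of the two partners; C3-C6 is 1.54 Å long (bond order 0.98), O5-C9 is 1.67 Å long (0.80).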